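`C[C:8]1=[CH:6][CH:3]=[CH:5]C1.[CH2:1]=[CH2:7]`

Notes to self on one cycloaddition and its barrier at several levels. Two bonds have to be made: C8-C1 forms and C5-C7 forms. Nothing is marked as breaking outright; the other changes are changes of bond order. C8-C6 drops to a single bond, C3-C5 drops to a single bond, and C1-C7 drops to a single bond. C6-C3 rises to a double bond.

The partners are the methyl-substituted cyclopentadiene `C[C:8]1=[CH:6][CH:3]=[CH:5]C1` and ethene `[CH2:1]=[CH2:7]`. C8 carries the methyl group, and C8, C6, C3, C5 are the four carbons of the conjugated unit inside the five-membered ring. The remaining ring carbon is a methylene that links C8 and C5. Ethene brings C1 and C7. The product is the bicycle `C[C@@:8]12C[C@@H:5]([CH:3]=[CH:6]1)[CH2:7][CH2:1]2`, where the methylene has become a bridge and C8 is a bridgehead bearing the methyl group. At the saddle point the reacting atoms C8, C6, C3, C5, C7, C1 form a ring of six atoms.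

The saddle point and the minima on both sides were optimised at B3LYP-D3(BJ)/def2-SVP in the gas phase. All other levels are single points on those structures. Convention before any energy appears: unless something else is named, an energy here is an electronic energy at B3LYP-D3(BJ)/def2-SVP in the gas phase, and a barrier is counted from the separated molecules.

Questions I want answered. What does each change of level do to the barrier of this one step? How high is the barrier at each level? What is the reaction energy at each level?

Shifts, going through the levels by name. For the Minnesota level, in electronic energy in the gas phase, the change from B3LYP-D3(BJ)/def2-SVP to M06-2X/6-31G(d)//B3LYP-D3(BJ)/def2-SVP raises the barrier, counted from the separated molecules, by 1.1 kcal/mol. Next the range-separated level with the Pople basis: in electronic energy in the gas phase, the change from B3LYP-D3(BJ)/def2-SVP to ωB97X-D/6-311+G(d,p)//B3LYP-D3(BJ)/def2-SVP raises the barrier, counted from the separated molecules, by 5.3 kcal/mol. Then the same with the triple-zeta Karlsruhe basis: in electronic energy in the gas phase, the change from B3LYP-D3(BJ)/def2-SVP to ωB97X-D/def2-TZVP//B3LYP-D3(BJ)/def2-SVP raises the barrier, counted from the separated molecules, by 6.5 kcal/mol.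

Now the barriers themselves, in that order of levels: keeping the structures of the saddle point and of the minima on both sides as B3LYP-D3(BJ)/def2-SVP gave them, the barrier in electronic energy above the separated molecules in the gas phase is 13.6 kcal/mol at B3LYP-D3(BJ)/def2-SVP, 14.6 kcal/mol at M06-2X/6-31G(d), 18.8 kcal/mol at ωB97X-D/6-311+G(d,p) and 20.1 kcal/mol at ωB97X-D/def2-TZVP.

Reaction energies get their own paragraph, same order. The geometry's own level yields a reaction energy in electronic energy between the separate, relaxed molecules of the two sides at B3LYP-D3(BJ)/def2-SVP in the gas phase that comes to -28.5 kcal/mol. The single points that come next give a reaction energy in electronic energy between the separate, relaxed molecules of the two sides at M06-2X/6-31G(d)//B3LYP-D3(BJ)/def2-SVP in the gas phase that comes to -34.6 kcal/mol. On the same structures I then have a reaction energy in electronic energy between the separate, relaxed molecules of the two sides at ωB97X-D/6-311+G(d,p)//B3LYP-D3(BJ)/def2-SVP in the gas phase that comes to -30.9 kcal/mol. The remaining entry for my notes is a reaction energy in electronic energy between the separate, relaxed molecules of the two sides at ωB97X-D/def2-TZVP//B3LYP-D3(BJ)/def2-SVP in the gas phase that comes to -29.4 kcal/mol.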